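In `C[C:6](=[O:2])[CH:9]=[C:4]=[O:10]` the acetyl group and the ketene unit are joined through a single carbon. C6 carries a methyl group and the acyl oxygen O2, C9 carries one hydrogen and links C6 to C4, and C4 is the ketene carbon, double-bonded to O10. The partner `[CH:7]#[C:1]CC` is a terminal alkyne, with an ethyl group on C1 and a hydrogen on C7. The chain O2, C6, C9, C4 thus offers two ends, O2 and C4, and the alkyne offers two carbons. Each product, `CCc1cc(=O)cc(C)o1` and `CCc1coc(C)cc1=O`, is drawn as a six-membered ring with one ring oxygen.

The two ends can be paired with the alkyne carbons in two ways. In the path named substituted carbon at acyl oxygen, O2-C1 and C4-C7 form, and the ethyl group ends on the carbon next to the ring oxygen. In the path named substituted carbon at ketene carbon, O2-C7 and C4-C1 form, and the ethyl group ends on the carbon next to C4. Every other bond that changes does so in order alone, and none breaks.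

The forecaster reasoned that C4 would be strongly electrophilic and that O2 would be the nucleophilic end of the chain. It reasoned that the weakly donating ethyl group would make C7 the more nucleophilic alkyne carbon and would leave C1 better able to carry positive character. The forecaster thought that C7 should attack C4 and that O2 should then close onto C1. The forecaster judged that the unsubstituted carbon would be the better partner for C4. The forecaster expected that the path with the substituted carbon at the acyl oxygen would have the lower barrier, and it guessed a definite size for the gap between the two paths.

The level is ωB97M-V/def2-TZVP//B3LYP-D3(BJ)/def2-SVP in the gas phase and the energies are given in electronic energy, unless something else is named; a barrier is counted from the separated molecules. On the order of the two paths, the blind forecast that the substituted carbon at acyl oxygen path would have the lower barrier holds: the barrier in electronic energy above the separated molecules at ωB97M-V/def2-TZVP//B3LYP-D3(BJ)/def2-SVP in the gas phase on the substituted carbon at ketene carbon path, 24.0 kcal/mol, is higher than that on the substituted carbon at acyl oxygen path, 20.1 kcal/mol. The blind forecast of 3.5 kcal/mol for the gap by which the substituted carbon at acyl oxygen path would lie below the other, both barriers taken in electronic energy above the separated molecules at ωB97M-V/def2-TZVP//B3LYP-D3(BJ)/def2-SVP in the gas phase, came out 0.4 kcal/mol too small, which counts as a hit.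

The barrier in electronic energy above the separated molecules at ωB97M-V/def2-TZVP//B3LYP-D3(BJ)/def2-SVP in the gas phase of the substituted carbon at acyl oxygen path lies 3.9 kcal/mol below that of the substituted carbon at ketene carbon path. Set side by side, the substituted carbon at acyl oxygen path is favoured over the substituted carbon at ketene carbon path, of the paths computed. The two products can be compared in the same way: the reaction energy in electronic energy between the separate, relaxed molecules of the two sides at ωB97M-V/def2-TZVP//B3LYP-D3(BJ)/def2-SVP in the gas phase on the substituted carbon at ketene carbon path, -56.9 kcal/mol, is higher than that on the substituted carbon at acyl oxygen path, -58.8 kcal/mol.

What separates the two saddle points? The question can be put first to the bonds that form. By bond order is meant the Wiberg bond order in the IAO basis, by charge the IAO charge, at B3LYP-D3(BJ)/def2-SVP. O2-C1 stands at 12% of its change in bond order at the transition state of the substituted carbon at acyl oxygen path, and C4-C7 stands at 34% of its change in bond order. For this pair of bonds, C4-C7 is further along than O2-C1 at the transition state of the substituted carbon at acyl oxygen path. The rival path has its own pair: O2-C7 stands at 17% of its change in bond order at the transition state of the substituted carbon at ketene carbon path, and C4-C1 stands at 30% of its change in bond order. On the position along the reaction coordinate, the transition state is early in both paths.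

Charges give a further view of the four reacting atoms. At the acyl oxygen, the charge on O2 at the transition state of the substituted carbon at ketene carbon path, -0.43 e, is more positive than that at the transition state of the substituted carbon at acyl oxygen path, -0.46 e. At the ketene carbon, the charge on C4 at the transition state of the substituted carbon at ketene carbon path, 0.42 e, and that at the transition state of the substituted carbon at acyl oxygen path, 0.43 e, are about the same. On the alkyne side, C1 and C7 show a charge of 0.14 e on C1 at the transition state of the substituted carbon at acyl oxygen path and a charge of -0.27 e on C7. The same two carbons show a charge of -0.08 e on C1 at the transition state of the substituted carbon at ketene carbon path and a charge of -0.07 e on C7.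

A further pair of barriers stands beside those already given: the barrier in electronic energy above the separated molecules at B3LYP-D3(BJ)/def2-SVP in the gas phase on the substituted carbon at acyl oxygen path, 12.2 kcal/mol, is lower than that on the substituted carbon at ketene carbon path, 15.5 kcal/mol.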